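Begin with the ring of six atoms in which the bonds change, and read it off the reaction as drawn: `C[Si](C)(C)[C:3]([CH2:8][C@@H:5](F)[CH:6]=[CH2:2])=[CH2:9]>>C[Si](C)(C)[C:3](=[CH2:8])[CH2:9][CH2:2]/[CH:6]=[CH:5]/F`. Walk round it with me: C2, C6, C5, C8, C3, C9, and back to C2. In the reactant, C2 and C6 share a double bond, and so do C3 and C9. C5 carries the fluorine, and C3 carries the trimethylsilyl group. What has to happen to reach the product? C2-C9 forms and C5-C8 breaks. C6-C5 rises to a double bond, and C8-C3 rises to a double bond. C2-C6 drops to a single bond, and C3-C9 drops to a single bond. As drawn, from left to right, this step is a Cope rearrangement. At the saddle point, the six atoms lie in a boat.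

So what is open? How high is the pass over this ring? And when you say "the barrier", which number do you mean?

Let us fix the setting, unless another is named: electronic energy, ωB97M-V/def2-TZVP//B3LYP-D3(BJ)/def2-SVP, the gas phase, with a barrier measured from the reactant at its lowest located minimum. In those terms, the calculation finds a 48.8 kcal/mol barrier at ωB97M-V/def2-TZVP//B3LYP-D3(BJ)/def2-SVP in the gas phase, in electronic energy, above the reactant at its lowest located minimum. That is our starting value, so what does zero-point energy make of it? With that term in, you read a 47.3 kcal/mol barrier at ωB97M-V/def2-TZVP//B3LYP-D3(BJ)/def2-SVP in the gas phase, in electronic energy with zero-point energy, above the reactant at its lowest located minimum.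

The enthalpy of activation is the heat content of the transition state minus that of the reactant, with the thermal energy and the pressure-volume term counted in. For this saddle point, you meet a 46.9 kcal/mol barrier at ωB97M-V/def2-TZVP//B3LYP-D3(BJ)/def2-SVP in the gas phase, in enthalpy, above the reactant at its lowest located minimum.

And free energy? Here the harmonic treatment yields a 48.2 kcal/mol barrier at ωB97M-V/def2-TZVP//B3LYP-D3(BJ)/def2-SVP in the gas phase, in free energy (harmonic, 1 atm), above the reactant at its lowest located minimum. You can also see the step from the kind of energy alone: going from electronic energy to free energy (harmonic, 1 atm) at B3LYP-D3(BJ)/def2-SVP in the gas phase moves the barrier, counted from the reactant at its lowest located minimum, by 0.6 kcal/mol: the two values count as about the same.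

What about the low modes? Treating them separately, you arrive at a 48.0 kcal/mol barrier at ωB97M-V/def2-TZVP//B3LYP-D3(BJ)/def2-SVP in the gas phase, in free energy (low modes after Grimme, 1 atm), above the reactant at its lowest located minimum.

That leaves the standard state. For the harmonic treatment, you find a 48.2 kcal/mol barrier at ωB97M-V/def2-TZVP//B3LYP-D3(BJ)/def2-SVP in the gas phase, in free energy (harmonic, 1 M), above the reactant at its lowest located minimum. With the low modes treated separately, the same saddle point carries a 48.0 kcal/mol barrier at ωB97M-V/def2-TZVP//B3LYP-D3(BJ)/def2-SVP in the gas phase, in free energy (low modes after Grimme, 1 M), above the reactant at its lowest located minimum.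

Where does the step lead? The path has a reaction energy of 1.6 kcal/mol at B3LYP-D3(BJ)/def2-SVP in the gas phase, in electronic energy, between the minima at the two ends of the path. It also has a reaction energy of 1.6 kcal/mol at ωB97M-V/def2-TZVP//B3LYP-D3(BJ)/def2-SVP in the gas phase, in electronic energy, between the minima at the two ends of the path.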